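Bonds to make and break, read from `CC(C)(c1ccccc1)[C:5]#[CH:3].Cl[B:8](Cl)[Cl:6]>>CC(C)(c1ccccc1)/[C:5](=[CH:3]/[Cl:6])[B:8](Cl)Cl`: C5-B8 and C3-Cl6 are new on the product side, and B8-Cl6 is gone. The step drawn here, read from left to right, is a haloboration of an alkyne, boron and the halogen adding to one side over four centres. On the reactant side, `[CH:3]#[C:5]C(C)(C)c1ccccc1` is a terminal alkyne. C3 is the end carbon of the triple bond and carries one hydrogen. C5 is the inner carbon of the triple bond, and its one substituent is a carbon carrying two methyl groups and a phenyl ring, which places that ring one carbon away from C5. The partner, `Cl[B:8](Cl)[Cl:6]`, is boron trichloride: B8 carries three chlorines, Cl6 being the one labelled, and the other two are equivalent to it as drawn. The product, `CC(C)(/[C:5](=[CH:3]/[Cl:6])[B:8](Cl)Cl)c1ccccc1`, is one molecule holding every atom of both reactants. C5-C3 is a triple bond in the alkyne and a double bond in the product. In the product, C5 carries B8 and the carbon with the two methyl groups, while C3 carries Cl6 and its hydrogen. Each of C5 and C3 has two neighbours in the alkyne and three in the product. B8 has three neighbours on each side, with C5 in the place of Cl6. As drawn, Cl6 and B8 stand on the same side of the double bond, and the hydrogen on C3 shares the other side with the carbon bearing the methyl groups. All three molecules are neutral as drawn. The geometries come from B3LYP-D3(BJ)/def2-SVP and stay the same at both levels; a reaction energy is the difference between the separate, relaxed molecules of the two sides; the comparison is of electronic energies in the gas phase. This step's reaction energy is -19.9 kcal/mol at B3LYP-D3(BJ)/def2-SVP and -15.8 kcal/mol at B3LYP-D3(BJ)/def2-TZVP: the reaction energy shifts by +4.1 kcal/mol. For this class (62 counted steps), the same change of level shifts the reaction energy by +3.1 kcal/mol in the median, by +2.4 kcal/mol to +4.0 kcal/mol in eight of ten; among those counted, this step lies over that span. With a further step of this class in hand, the estimate of the reaction energy at B3LYP-D3(BJ)/def2-TZVP is the value at B3LYP-D3(BJ)/def2-SVP plus 3.1 kcal/mol, with a margin of 0.9 kcal/mol, that span's farthest reach from its median; that margin is on the change of level alone. Applied to this step, the rule turns -19.9 kcal/mol into -16.8 kcal/mol (plus 3.1 kcal/mol); the value computed at B3LYP-D3(BJ)/def2-TZVP is -15.8 kcal/mol, a gap of 1.0 kcal/mol, outside the margin.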